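`O=C[C:9]1=[C:4](c2ccccc2)[C@@H:5]2CC[C@H:2]1[C:1]2=[O:7]>>O=C[C:9]1=[CH:2]CC[CH:5]=[C:4]1c1ccccc1.[C-:1]#[O+:7]`

`FC(F)(F)[C:9]1=[C:4](c2ccccc2)[C@@H:5]2CC[C@H:2]1[C:1]2=[O:7]>>[O+:7]#[C-:1].FC(F)(F)[C:9]1=[CH:2]CC[CH:5]=[C:4]1c1ccccc1`

One class holds both reactions shown: taken from left to right as drawn, either one is a cheletropic loss of carbon monoxide from a cyclic ketone to a diene.

Same in both the formyl member and the trifluoromethyl member: the carbon skeleton on the left-hand side, the phenyl group on C4 and the whole set of bond changes. The left-hand side is one molecule, a six-membered carbon ring with a one-carbon carbonyl bridge across it. In labels: C1 carries O7 and is bonded to C2 and C5, and C4-C9 is the ring double bond. The right-hand side is two molecules. One is carbon monoxide, made of C1 and O7. The other is a six-membered carbon ring with two double bonds in it.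

Bond changes, told once for both members: two bonds break, C5-C1 and C2-C1, and C1 keeps only O7 as a partner. C1-O7 rises to a triple bond. C5-C4 and C9-C2 each rise to a double bond, and C4-C9 drops to a single bond.

The one changed group is on C9: a formyl group in the formyl member, a trifluoromethyl group in the trifluoromethyl member. On the left-hand side, C9 is one end of the double bond C4-C9 and is bonded to C2, which holds C1. On the right-hand side, C9 is one end of the double bond C9-C2 and is singly bonded to C4. So on both sides the group sits directly on an atom whose bonds change, and C2 and C4 are its next neighbours in the ring.

The reaction energies compared come from the single level B3LYP-D3(BJ)/def2-SVP, for the gas phase; structures are not part of the comparison: reactants and products are those of B3LYP-D3(BJ)/def2-SVP, and so are the harmonic frequencies; right-hand side less left-hand side, taken between the separate, relaxed molecules of the two sides: that is either member's reaction energy; a difference of 1.0 kcal/mol or less is too close to call; above that, the lower reaction energy is the more negative or less positive one; free energy is meant at 298.15 K, with each molecule as an ideal gas at 1 atm; both reactions split one molecule into two; the entropy gained with the new free motion enters only the free energy, with a minus sign.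

The reaction energies in electronic energy are 14.4 kcal/mol (the formyl member) and 12.9 kcal/mol (the trifluoromethyl member); the two differ by 1.5 kcal/mol, with the trifluoromethyl member the lower.

In free energy the reaction energy of the formyl member is -0.8 kcal/mol and that of the trifluoromethyl member -2.2 kcal/mol: the trifluoromethyl member is lower in reaction energy by 1.4 kcal/mol.

The trifluoromethyl member's reaction energy less the formyl member's equals the energy of an exchange on paper, in which the trifluoromethyl member's reaction runs forwards and the formyl member's backwards.

On going from electronic energy to free energy the reaction energy of the formyl member shifts by -15.2 kcal/mol, the one of the trifluoromethyl member by -15.1 kcal/mol; the difference was -1.5 kcal/mol and becomes -1.4 kcal/mol: a change of 0.1 kcal/mol.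

In this class, where 320 pairs of 264 reactions are counted, a pair's difference changes by a median of 0.3 kcal/mol, against 14.8 kcal/mol for a reaction energy alone, both as sizes; in eight pairs out of ten the change is 0.7 kcal/mol or less; 192 pairs can be ranked in electronic energy, and in free energy the ranking is unchanged in 163, reversed in none and lost, as too close, in 29; this pair was itself counted.

Given a further pair from this class, the difference in free energy can be put equal to the one in electronic energy, a rule that is off by 0.7 kcal/mol or less eight times out of ten; in 163 of the 192 ranked pairs the lower member stays the same; single reaction energies are shifted at least twice as much, 14.8 kcal/mol against 0.3 kcal/mol in the median; the accuracy of the harmonic treatment is not what these counts test.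

This pair's own difference changes by 0.1 kcal/mol between the two settings, within the rule's 0.7 kcal/mol; and the trifluoromethyl member keeps the lower reaction energy from electronic energy to free energy.

How often such an estimate holds was counted on some computed cases of the class; for further cases it may hold less often.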